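`C[C:7]1=[C:5](c2ccoc2)[CH2:8][C:6](=[O:3])[CH2:4]1`

Bonds to break: C8-C6 and C4-C6, in `C[C:7]1=[C:5](c2ccoc2)[CH2:8][C:6](=[O:3])[CH2:4]1>>C[C:7]([C:5](c1ccoc1)=[CH2:8])=[CH2:4].[C-:6]#[O+:3]`. The step drawn here, read from left to right, is a cheletropic loss of carbon monoxide from a cyclic ketone to a diene. The reactant `C[C:7]1=[C:5](c2ccoc2)[CH2:8][C:6](=[O:3])[CH2:4]1` is a five-membered cyclic ketone with one double bond in the ring, drawn opposite the carbonyl carbon. The product side holds two molecules: the diene `[CH2:4]=[C:7](C)[C:5](=[CH2:8])c1ccoc1` and carbon monoxide `[C-:6]#[O+:3]`. C6 is the carbonyl carbon, and both breaking bonds run from it to a ring methylene carbon, C8 on one side and C4 on the other. With C8-C6 and C4-C6 gone, C6 and O3 stand apart as carbon monoxide, and the remaining chain runs C4, C7, C5, C8. No pair of atoms gets a bond it lacked on the reactant side: every other change is one of order between atoms already joined. C8-C5 rises to a double bond, and so does C7-C4. C5-C7 drops to a single bond. C6-O3 is a double bond in the ketone and is drawn as a triple bond in carbon monoxide, with a formal negative charge on C6 and a formal positive charge on O3. As for substituents, C7 carries a methyl group and C5 carries a furan ring, attached through a ring carbon that is not next to the ring oxygen. C8 and C4 are unsubstituted methylene carbons and end up as the two terminal carbons of the diene. The geometries, the harmonic frequencies and the energies all come from one level, B3LYP-D3(BJ)/def2-SVP in the gas phase; the class is one in which one molecule becomes two; each reaction energy is the difference between the separate, relaxed molecules of the two sides: what the product side has, less what the reactant side has. For this step the calculation gives a reaction energy of 34.4 kcal/mol in electronic energy and of 30.3 kcal/mol with zero-point energy: its correction is -4.1 kcal/mol. Zero-point energy is what vibrations hold even at absolute zero; two molecules made from one have fewer vibrations together than the one had. Over all 8,144 computed steps in which one molecule becomes two, whatever their class, none larger than 24 non-hydrogen atoms, the correction has a median of -3.8 kcal/mol, and four in five lie between -5.0 kcal/mol and -2.4 kcal/mol; where no class is known, take 3.8 kcal/mol off the electronic reaction energy and keep a margin of 1.4 kcal/mol. In this class by itself 454 steps are counted: a median correction of -4.1 kcal/mol, with four in five from -4.3 kcal/mol to -3.8 kcal/mol; the step told here stands inside that range. To estimate the reaction energy with zero-point energy of a further step of this class, take 4.1 kcal/mol off its electronic reaction energy and allow 0.3 kcal/mol, as far as that range reaches from the median; a margin here is on the correction alone, not on the reaction energy's own accuracy. On this step the coarser rule gives 30.6 kcal/mol against 30.3 kcal/mol computed: 0.3 kcal/mol apart, inside the coarser rule's margin of 1.4 kcal/mol. With the class's median, 34.4 kcal/mol less 4.1 kcal/mol, the estimate for this step, 30.3 kcal/mol, meets the computed value to the tenth; of the two the class's rule lands nearer. With the geometries unchanged, a better level, ωB97M-V/def2-TZVP, gives this step an electronic reaction energy of +27.8 kcal/mol.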